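`C/[N:4]=[N+:1](\C)[N-:7]c1ccccc1F.Br[C:3]#[CH:9]`

The ring of atoms in which the bonds change at the saddle point has five members, N4, N1, N7, C3 and C9, and the reaction as drawn is `C/[N:4]=[N+:1](\C)[N-:7]c1ccccc1F.Br[C:3]#[CH:9]>>C[N:4]1[N:1](C)[N:7](c2ccccc2F)[C:3](Br)=[CH:9]1`. As drawn, from left to right, this step is a 1,3-dipolar cycloaddition of an azimine to an alkyne. The azimine `C/[N:4]=[N+:1](\C)[N-:7]c1ccccc1F` is an open chain of three nitrogen atoms. Its central atom, N1, carries a formal positive charge and a methyl group. The end atom N4 carries a second methyl group and is joined to N1 by a double bond. The other end atom, N7, is joined to N1 by a single bond, carries the formal negative charge and bears a phenyl ring with a fluorine atom on the carbon next to the point of attachment. The alkyne `[CH:9]#[C:3]Br` consists of two carbon atoms joined by a triple bond: C3 bears the bromine atom and C9 bears the hydrogen atom. As drawn, the carbon with the bromine atom meets the nitrogen with the aryl group, and the carbon with the hydrogen atom meets the nitrogen with the methyl group at the chain end. Two bonds form, N4-C9 and N7-C3, each between an end atom of the nitrogen chain and a carbon atom of the alkyne. N4-N1 drops to a single bond, and C9-C3 drops from a triple bond to a double bond. The product `C[N:4]1[CH:9]=[C:3](Br)[N:7](c2ccccc2F)[N:1]1C` is a five-membered ring of three nitrogen atoms and two carbon atoms. Each substituent stays on the atom that carried it, and N1 and N7 now carry no formal charge. In this class two molecules meet at the saddle point; level, geometries and harmonic frequencies: B3LYP-D3(BJ)/def2-SVP, gas phase; both barriers count from the separated molecules. Added here is the change in zero-point energy, the energy that a molecule's vibrations keep even at absolute zero. A correction of +0.7 kcal/mol leads from 10.2 kcal/mol in electronic energy to 10.9 kcal/mol with zero-point energy. Over 338 counted reactions of the class: a median of +1.0 kcal/mol, +0.7 kcal/mol to +1.3 kcal/mol for four in five. Adding 1.0 kcal/mol to the electronic barrier of each of these reactions gave the one with zero-point energy to within 0.3 kcal/mol in at least four cases in five: the margin to keep. Here: 11.2 kcal/mol by the sum, 10.9 kcal/mol by the calculation: 0.3 kcal/mol apart, inside the margin.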